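`C[C:4](C)(C)[C:1](=O)[NH:6][CH:7]=O`

Bonds to make and break, by label, in this one: C4-C7, C4-C1 and N6-C7, all in `C[C:4](C)(C)[C:1](=O)[NH:6][CH:7]=O>>C[C:4](C)(C)[CH:7]=O.O=[C:1]=[NH:6]`. What changes in this step is this: a carbon-carbon bond forms, a carbon-carbon bond breaks, a carbon-nitrogen bond breaks and a carbon-nitrogen single bond becomes a double bond; the class of this step holds steps that start from one molecule, taken from two public data sets and computed anew, that share one pattern of such changes with it. For the class it counts which bonds change and which of them share an atom, nothing else in the molecule; no member has more than 10 non-hydrogen atoms.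

The reactant is a single open-chain imide. N6 carries one hydrogen and is bonded to two carbonyl carbons, C1 and C7. C1 bears its oxygen and C4, a quaternary carbon with three methyl groups; C7 bears its oxygen and one hydrogen, which makes it a formyl group. There are no formal charges and no ring as drawn. C4 has to swap partners: C4-C1 breaks and C4-C7 forms, so the tert-butyl group passes from one carbonyl carbon of the imide to the other. N6-C7 breaks as well, which cuts the molecule in two, and N6-C1 rises to a double bond. At the saddle point the reacting atoms C4, C1, N6 and C7 form a ring of four atoms. Two molecules come out. C7 now bears C4 in place of N6, which makes it the aldehyde carbon of pivalaldehyde. C1 now carries double bonds to N6 and to its oxygen, giving isocyanic acid, with N6 bearing only C1 and its hydrogen.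

Both barriers are electronic energies in the gas phase, counted from the minimum at the reactant end of the path, on geometries from B3LYP-D3(BJ)/def2-SVP. +2.2 kcal/mol: by so much this step's barrier moves from B3LYP-D3(BJ)/def2-SVP, 90.4 kcal/mol, to ωB97M-V/def2-TZVP, 92.6 kcal/mol. In its class, 162 steps computed alike, the same change comes to +2.0 kcal/mol in the median and to between -2.4 kcal/mol and +4.5 kcal/mol in eight of ten: this step lies inside that span. A median move of +2.0 kcal/mol is less than the scatter around it: the allowance counts for more than the median; for a next step of this class computed alike, add the class's median to its barrier at B3LYP-D3(BJ)/def2-SVP and allow 4.4 kcal/mol either way for the barrier at ωB97M-V/def2-TZVP: the sum lay that near in eight of ten or more of the steps counted. Left as it stands, this step's 90.4 kcal/mol at B3LYP-D3(BJ)/def2-SVP lies 2.2 kcal/mol from its barrier at ωB97M-V/def2-TZVP; the sum with the median, 92.4 kcal/mol, is 0.2 kcal/mol off, within the allowance. The 162 steps counted include this step.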